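`C1CC1[C:5]([CH:8]=[CH2:3])=[N+:2]=[N-:6]`

A cyclopropyl group sits on C5 in `C1CC1[C:5]([CH:8]=[CH2:3])=[N+:2]=[N-:6]>>C1CC1[C:5]1=[CH:8][CH2:3][N:6]=[N:2]1`. The same carbon carries the diazo unit, N2 then N6, and the vinyl unit, C8 then C3, and C3 is a methylene end with two hydrogens.

The step drawn here, read from left to right, is a 1,5-electrocyclisation of a vinyldiazo compound to a 3H-pyrazole.

Which new bond does the drawing demand? C3-N6 forms, joining the methylene end of the vinyl unit to the outer nitrogen of the diazo unit. The chain C5, C8, C3, N6, N2 closes, and `C1=C(C2CC2)N=NC1` carries a five-membered ring.

Which bonds between the carbons change? C3-C8 drops to a single bond, and C8-C5 rises to a double bond; next to them, C5-N2 drops to a single bond.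

What becomes of the formal charges? N2 is drawn with a positive charge and N6 with a negative one in the reactant; the product shows neither charge.

Barriers are told in electronic energy, at B3LYP-D3(BJ)/def2-SVP; as its zero a barrier has the reactant at its lowest located minimum; no structure was relaxed in a solvent model: each such model acts on the gas-phase geometries as they are. For this step the calculation gives a barrier of 25.0 kcal/mol in a conductor-like polarizable continuum model of acetonitrile and of 24.1 kcal/mol in the SMD (solvation model based on density) continuum model of acetonitrile, and the shift is -0.9 kcal/mol. Across the 97 steps counted in this class, eight of ten shifts lie from -0.7 kcal/mol to -0.3 kcal/mol, around a median of -0.6 kcal/mol; this step belongs to those counted and lies below that span. When a further step of the class is taken up, take 0.6 kcal/mol off the value in the conductor-like model of acetonitrile, and the result estimates that step's barrier in the SMD model of acetonitrile, the margin being 0.3 kcal/mol, the span's greatest distance from the median; that margin is on the change of model alone. Taking this step as the case, 25.0 kcal/mol less 0.6 kcal/mol is 24.4 kcal/mol; the calculation in the SMD model of acetonitrile gives 24.1 kcal/mol, and that leaves 0.3 kcal/mol, inside the margin; with nothing taken off the gap would be 0.9 kcal/mol; a step past the span's end nearer the median may still be inside the margin, which goes by the longer side.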